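What barrier does the calculation give for the step `C1COC([C:8]#[N+:2][S-:5])O1.CC(C)(C)[C:1]#[CH:4]>>CC(C)(C)[c:1]1[s:5][n:2][c:8](C2OCCO2)[cH:4]1` at each of its levels of theory, and how far does each level stand from the level of the geometry?

Two bonds have to be made: C8-C4 forms and S5-C1 forms. No bond has to be broken outright, yet C8-N2 and C4-C1, both triple as drawn, end up as bonds inside a ring. In the first reactant, C8 carries a five-membered ring with two oxygen atoms and is bonded to N2, which bears the formal positive charge. N2 in turn carries S5, which bears the formal negative charge. In the second reactant, C1 carries the tert-butyl group and C4 carries the terminal hydrogen. The new ring has five members: C1, S5, N2, C8 and C4. As drawn, from left to right, this step is a 1,3-dipolar cycloaddition of a nitrile sulfide to an alkyne.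

The saddle point and the minima on both sides of it were optimised at B3LYP-D3(BJ)/def2-SVP. Every other level in this answer is a single point on those structures. How high is the barrier at the geometry's own level, how large is the reaction energy, and what does each single point give for them? Barriers are counted from the complex of the two partners; unless something else is named they are given in electronic energy, in the gas phase, at B3LYP-D3(BJ)/def2-SVP.

For the passage over the saddle point, the calculation gives an 11.6 kcal/mol barrier in electronic energy above the complex of the two partners at B3LYP-D3(BJ)/def2-SVP in the gas phase. For the path as a whole, the optimised minima yield a reaction energy in electronic energy between the minima at the two ends of the path at B3LYP-D3(BJ)/def2-SVP in the gas phase that comes to -75.3 kcal/mol.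

Take next the single point whose name begins like that of the geometry's level. It comes out with a 12.3 kcal/mol barrier in electronic energy above the complex of the two partners at B3LYP/6-31G(d)//B3LYP-D3(BJ)/def2-SVP in the gas phase. For the two ends of the path it returns a reaction energy in electronic energy between the minima at the two ends of the path at B3LYP/6-31G(d)//B3LYP-D3(BJ)/def2-SVP in the gas phase that comes to -73.8 kcal/mol. Set against B3LYP-D3(BJ)/def2-SVP, B3LYP/6-31G(d)//B3LYP-D3(BJ)/def2-SVP moves the barrier, counted from the complex of the two partners, by 0.7 kcal/mol, which counts as about the same, both in electronic energy in the gas phase.

Two single points remain, each with a functional of another name. What does M06-2X/def2-TZVP give for this saddle point? On the same geometries the calculation yields a 15.8 kcal/mol barrier in electronic energy above the complex of the two partners at M06-2X/def2-TZVP//B3LYP-D3(BJ)/def2-SVP in the gas phase. Its result for the ends of the path is a reaction energy in electronic energy between the minima at the two ends of the path at M06-2X/def2-TZVP//B3LYP-D3(BJ)/def2-SVP in the gas phase that comes to -77.0 kcal/mol. Set against B3LYP-D3(BJ)/def2-SVP, M06-2X/def2-TZVP//B3LYP-D3(BJ)/def2-SVP raises the barrier, counted from the complex of the two partners, by 4.2 kcal/mol, both in electronic energy in the gas phase.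

The remaining level is ωB97X-D/6-311+G(d,p). Here the computed result for the saddle point is a 16.2 kcal/mol barrier in electronic energy above the complex of the two partners at ωB97X-D/6-311+G(d,p)//B3LYP-D3(BJ)/def2-SVP in the gas phase. The two ends of the path give a reaction energy in electronic energy between the minima at the two ends of the path at ωB97X-D/6-311+G(d,p)//B3LYP-D3(BJ)/def2-SVP in the gas phase that comes to -78.8 kcal/mol. Set against B3LYP-D3(BJ)/def2-SVP, ωB97X-D/6-311+G(d,p)//B3LYP-D3(BJ)/def2-SVP raises the barrier, counted from the complex of the two partners, by 4.6 kcal/mol, both in electronic energy in the gas phase.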